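What has to happen to the bonds in `C[C:3](=O)[O:1]/[C:6](C)=[CH:5]\[C:2](c1ccncc1)=[O:8]>>C[C:3](=O)[O:8]/[C:2](c1ccncc1)=[CH:5]\[C:6](C)=[O:1]`, and how do I read that off the drawing?

Start with the bonds that are made and broken: O8-C3 forms and O1-C3 breaks. As drawn, from left to right, this step is a 1,5-shift of an acyl group between the two oxygens of an enol ester of a 1,3-dicarbonyl compound. Now take the reactant group by group. C3 is the carbonyl carbon of an acetyl group: it bears a methyl group and a doubly bonded oxygen that carries no label, and its third bond goes to O1. O1 is the ester oxygen, and it joins C3 to C6. C6 bears a methyl group and is doubly bonded to C5. C5 bears one hydrogen and is singly bonded to C2. C2 is a ketone carbon: it is doubly bonded to O8 and bears a pyridine ring, attached at the ring carbon opposite the ring nitrogen. As drawn, O1 and C2 stand on the same side of the C5-C6 double bond.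

Read along the chain from O1 through C6, C5 and C2 to O8, and single and double bonds alternate. Four bonds of that chain change their order: C5-C6 drops to a single bond, C2-C5 rises to a double bond, O8-C2 drops to a single bond, and C6-O1 rises to a double bond. The acetyl group keeps its methyl group and its unlabelled oxygen. In the product it stands on O8, and C2 now bears O8, the pyridine ring and a double bond to C5, with O8 and C6 on the same side of that double bond. C6 is now a ketone carbon, bearing O1 and its methyl group.

Both barriers count from the reactant at its lowest located minimum, at B3LYP-D3(BJ)/def2-SVP in the gas phase, with geometries and harmonic frequencies of that level; in this class one molecule passes through the saddle point. Vibrations keep half a quantum each even at absolute zero: the zero-point energy; its change on the way to the saddle point goes into the barrier. This reaction's barrier: 12.0 kcal/mol in electronic energy, 11.4 kcal/mol with zero-point energy; the correction is -0.6 kcal/mol. 213 reactions of the class are counted: their median correction is -0.5 kcal/mol, and four of five run from -0.9 kcal/mol to -0.3 kcal/mol. A margin of 0.4 kcal/mol around the electronic barrier less 0.5 kcal/mol took in at least four in five of these reactions: keep it for a further reaction. Here: 12.0 kcal/mol less 0.5 kcal/mol leaves 11.5 kcal/mol, against 11.4 kcal/mol computed: 0.1 kcal/mol apart, inside the margin.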